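`O=[c:3]1[o:8][c:7](-c2ccccc2Cl)[n:1][s:9]1`

An ortho-chlorophenyl group sits on C7 and a carbonyl oxygen outside the ring sits on C3 in the reaction `O=[c:3]1[o:8][c:7](-c2ccccc2Cl)[n:1][s:9]1>>O=[C:3]=[O:8].Clc1ccccc1[C:7]#[N+:1][S-:9]`. The step drawn here, read from left to right, is a loss of carbon dioxide from a 1,3,4-oxathiazol-2-one to a nitrile sulfide. The reactant is built on a five-membered ring, with the atoms C3, O8, C7, N1 and S9 in that order around it. C3 is the carbonyl carbon, bonded to the exocyclic oxygen, to the ring oxygen O8 and to the ring sulfur S9. C7 stands between O8 and N1 and carries the aryl group; the chlorine sits on the benzene ring at the position next to that attachment point. N1 bears no substituent and links C7 to S9. S9 has two neighbours, N1 and C3.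

Two ring bonds break: C7-O8 and S9-C3. The ring opens at these two places and the molecule splits into two fragments. One fragment holds C3, O8 and the exocyclic oxygen: it is carbon dioxide, in which C3-O8 rises to a double bond, so that C3 bears two doubly bonded oxygens. The other fragment is an open chain of C7, N1 and S9 with the aryl group at its C7 end. In it C7-N1 rises to a triple bond, N1 carries a formal positive charge, and S9, now terminal and bonded to N1 alone, carries a formal negative charge. The aryl group stays on C7, its chlorine included.

Barriers from the reactant at its lowest located minimum, in electronic energy, in the gas phase, on geometries optimised at B3LYP-D3(BJ)/def2-SVP. +7.3 kcal/mol: by so much this step's barrier moves from B3LYP-D3(BJ)/def2-SVP, 31.0 kcal/mol, to ωB97M-V/def2-TZVP, 38.3 kcal/mol. Its class, 97 steps computed alike, has a median of +7.5 kcal/mol for that change, with eight of ten from +6.5 kcal/mol to +8.0 kcal/mol: this step lies inside that span. Add the class's median to a barrier at B3LYP-D3(BJ)/def2-SVP: in eight of ten or more of these steps the sum lay within 1.0 kcal/mol of the barrier at ωB97M-V/def2-TZVP; on a next step of the class allow for as much. This step's own sum, 38.5 kcal/mol, misses its barrier at ωB97M-V/def2-TZVP by 0.2 kcal/mol: within the allowance.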